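Notes for later. Start at the reactant end of the path, before any bond has started to change, with one open-chain molecule and the reaction as drawn: `O=[N+]([O-])[C:4](CCCC/[CH:3]=[CH:2]/[CH:1]=[CH2:6])=[CH2:5]>>O=[N+]([O-])[C@@:4]12CCCC[C@H:3]1[CH:2]=[CH:1][CH2:6][CH2:5]2`. The step drawn here, read from left to right, is an intramolecular Diels-Alder reaction.

Walk along the reactant chain. C6 is a methylene end, double-bonded to C1. C1 carries one hydrogen and is singly bonded to C2. C2 also carries one hydrogen and is double-bonded to C3. So C6, C1, C2 and C3 make up the diene. C3 has one hydrogen, and its remaining bond goes to a tether of four methylene groups. The other end of that tether sits on C4. C4 has no hydrogen: it bears the tether, a nitro group attached through nitrogen, and a double bond to C5. The nitro group is drawn with a positive nitrogen and one negative oxygen. C5 is a second methylene end. So the other reacting double bond is C4-C5, and the nitro group sits directly on one of its carbons, with the tether on that same carbon. On the diene side, the tether sits on C3, and C6, C1 and C2 carry hydrogens as their substituents.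

Now the bond changes. Two bonds form: C6-C5 is a new bond between the two methylene ends, and C3-C4 is a new bond between the two carbons that carry the tether. No bond breaks as drawn. C6-C1 drops to a single bond, C2-C3 drops to a single bond, and C5-C4 drops to a single bond. C1-C2 rises to a double bond.

In the product, C3, C2, C1, C6, C5 and C4 make a six-membered ring with its one double bond between C1 and C2. The tether and the C3-C4 bond close a second six-membered ring, so the two rings share C3-C4. The nitro group stays on C4, now a ring-fusion carbon with no hydrogen. Its neighbour C3 is the other ring-fusion carbon and keeps its one hydrogen. Both are drawn as stereocentres. The transition state of this step has the trans shape.

How far a bond has come means the share that it has made of its change in Wiberg bond order between the path's two ends; energies are electronic, at B3LYP-D3(BJ)/def2-SVP, in the gas phase, counted from the minimum at the reactant end of the path. This step's barrier is 11.0 kcal/mol and its reaction energy -44.5 kcal/mol. The saddle point has C6-C5 at 2.18 Å (bond order 0.39) and C3-C4 at 2.51 Å (bond order 0.19). The 166 steps of its class, computed alike, have a median of 35% for how far the two forming bonds have come at the saddle point, and eight of ten lie between 33% and 38%; here it is 29% on the mean: this step lies under the lower end of that span. Of these steps the half with a reaction energy of -36.3 kcal/mol or under has its saddle points at a median of 34%, the other half at 37%: in this class the bonds have come less far at the saddle points of the more downhill steps; this step is of the more downhill half. Three classes computed alike, in the order of their median reaction energies, each with that median and with the median of how far the bonds have come at its saddle points: this step's class, 166 steps: -36.3 kcal/mol, 35%; a transfer of two hydrogens from an amine borane to an imine, 36 steps: -19.1 kcal/mol, 38%; a 1,5-shift of an acyl group between the two oxygens of an enol ester of a 1,3-dicarbonyl compound, 73 steps: +0.3 kcal/mol, 50%. A next step of this step's class has 3 points to allow for around the class's median: eight of ten or more of its steps keep within that; less far the more downhill that next step is.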